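Start with what the forecaster had: the structures, the list of bonds that change, the level and the medium, and no number from the calculation. You get the same view: `OS(=O)(=O)[c:10]1[c:4]2ccccc2[c:7](NC[C@@H]2C(=NN(C2=O)C(=O)c2c(oc3c(cccc3)c2)=O)C)[c:11]([O:6][C:3](C)(C)[CH:1]=[CH2:9])[cH:12]1>>c1c2c(cccc2)oc(c1C(N1N=C(C)[C@@H](CN[C:7]2[C:11]([C@@H:12]([CH2:9][CH:1]=[C:3](C)C)[C:10](S(=O)(=O)O)=[c:4]3ccccc3=2)=[O:6])C1=O)=O)=O`. The change drawn is a Claisen rearrangement of an allyl aryl ether.

Read the drawing with me. In the reactant O6 links the ring carbon C11 to C3, a tertiary carbon with two methyl groups and a vinyl group made of C1 and C9. C7 carries the amino nitrogen, and C10 carries the sulfonic acid group. C9-C12 forms and C3-O6 breaks. O6-C11 becomes double, C1-C3 turns into a double bond, and C9-C1 drops to a single bond. In the product C12 bears the new chain, and O6 is a carbonyl oxygen on C11.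

So how high should the barrier be? The forecaster reasoned that the two methyl groups on C3 would weaken the breaking bond and take some height off the barrier. The forecaster argued that attack at C12 would push the fused benzo ring into a quinoid pattern as well. The forecaster judged that this penalty on both rings should outweigh the help from the tertiary carbon. The forecaster concluded that the transition state would be late and costly. How long should the two partial bonds be? The tertiary centre was expected to favour a long C3-O6. The forecaster thought that the late character would keep C9-C12 fairly advanced. The forecaster pictured both as partial bonds of similar length, with C3-O6 slightly the longer.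

Now to the calculation. A neural network potential named OrbMol v2 supplied the coordinates and energies. The scale is gas-phase electronic energy, from the path's first minimum.

How high is the climb? The step comes out with a barrier of 38.7 kcal/mol. The blind guess of 38.0 kcal/mol for the barrier ended up 0.7 kcal/mol too low. The step also carries a reaction energy of 18.7 kcal/mol, between the two end minima. The path began from one initial conformer.

Now the bonds. The bond orders are Wiberg values, by GFN2-xTB. Around the ring, the computation yields C11-C12 with a bond order of 1.15 at the saddle, C12-C10 with a bond order of 1.29 and C11-C7 with a bond order of 1.16. Next to the sulfonic acid group comes C10-C4 with a bond order of 1.38. The oxygen and the allyl carbons give O6-C11 with a bond order of 1.46, C1-C3 with a bond order of 1.45 and C9-C1 with a bond order of 1.43.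

What of the bond that breaks? The computed structure has C3-O6 with a bond order of 0.21. Its distances are a C3-O6 distance of 1.46 Å at the reactant end of the path and a C3-O6 distance of 2.22 Å at the saddle point. The forecast of 2.40 Å for C3-O6 ended up 0.18 Å too long.

And the bond that forms? Here the optimised structure shows C9-C12 with a bond order of 0.36. The lengths come to a C9-C12 distance of 1.56 Å at the path's product end and a C9-C12 distance of 2.11 Å at the saddle point. The guess of 2.30 Å for C9-C12 came out 0.19 Å too long. The potential imitates ωB97M-V in def2-TZVPD. A fit to DFT on steps of this kind lowered the energy of the saddle point by three tenths of a kcal/mol.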